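`C[C:4]1=[N+:6]([O-:1])CCC1.C/[CH:3]=[CH:2]/[N+](=O)[O-]>>C[C@:4]12CCC[N:6]1[O:1][C@@H:3](C)[C@@H:2]2[N+](=O)[O-]`

`C[C:4]1=[N+:6]([O-:1])CCC1.C/[CH:3]=[CH:2]/C=O>>C[C@@:4]12CCC[N:6]1[O:1][C@H:3](C)[C@H:2]2C=O`

The pair shown is made of two reactions of a single class: each time, from left to right as drawn, a 1,3-dipolar cycloaddition of a nitrone to an alkene.

In both reactions the left-hand side holds the same nitrone, `C[C:4]1=[N+:6]([O-:1])CCC1`: a five-membered ring made of N6, C4 and three methylene carbons, with a methyl group on C4, a double bond C4-N6, and O1 on N6. N6 carries a formal positive charge and O1 a formal negative one. Its partner on the left-hand side is an alkene with a double bond C2-C3 and a methyl group on C3: `C/[CH:3]=[CH:2]/[N+](=O)[O-]` in the nitro member, `C/[CH:3]=[CH:2]/C=O` in the formyl member. The right-hand side is one molecule, `C[C@@H:3]1[O:1][N:6]2CCC[C@:4]2(C)[C@H:2]1[N+](=O)[O-]` in the nitro member and `C[C@H:3]1[O:1][N:6]2CCC[C@@:4]2(C)[C@@H:2]1C=O` in the formyl member. Each is a bicycle of two five-membered rings that share one bond. Two bonds form, C4-C2 and O1-C3, and the new ring runs N6, O1, C3, C2, C4. C4-N6 drops to a single bond, and C2-C3 drops to a single bond. The formal charges on N6 and O1 are absent on the right-hand side. The one group changed between the members is the group on C2: the nitro group in the nitro member, the formyl group in the formyl member. On each side of both reactions it stands directly on C2, an atom whose bonds change.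

The structures of reactants and products were optimised once, at B3LYP-D3(BJ)/def2-SVP, and both levels use them; a reaction energy is, for both members, the difference between the separate, relaxed molecules of the two sides, left-hand side subtracted from right-hand side; neither the kind of energy nor the medium changes: each number is an electronic reaction energy in the gas phase; reaction energies are ranked with their signs, the more negative being the lower, and not ranked at 1.0 kcal/mol or less apart.

For the reaction energy at M06-2X/def2-TZVP the calculation returns -28.7 kcal/mol for the nitro member and -23.9 kcal/mol for the formyl member, so that the nitro member lies 4.8 kcal/mol lower.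

Taken at ωB97M-V/def2-TZVP, the reaction energy is -31.1 kcal/mol in the nitro member's case and -26.2 kcal/mol in the formyl member's; the two differ by 4.9 kcal/mol, with the nitro member the lower.

Subtracting the nitro member's reaction energy from the formyl member's gives the energy of a formal exchange: the formyl member's reaction forwards, the nitro member's backwards.

The step from M06-2X/def2-TZVP to ωB97M-V/def2-TZVP changes the reaction energy of the nitro member by -2.4 kcal/mol and that of the formyl member by -2.3 kcal/mol: the difference goes from +4.8 kcal/mol to +4.9 kcal/mol, a change of 0.1 kcal/mol.

For this class the count runs over 534 pairs, which draw on 643 reactions: signs aside, the median is 1.7 kcal/mol for a reaction energy's shift and 0.3 kcal/mol for a difference's change, and 0.6 kcal/mol bounds the change in eight pairs out of ten; ranking is possible at M06-2X/def2-TZVP for 381 pairs: at ωB97M-V/def2-TZVP the ranking comes out the same in 357, opposite in none, too close to call in 24; this pair is one of the pairs counted for the class.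

In the case of one more pair from this class, take the difference at ωB97M-V/def2-TZVP to be its value at M06-2X/def2-TZVP: within 0.6 kcal/mol of that value eight times out of ten; the ranking is kept in 357 of 381 ranked pairs; a difference changes by 0.3 kcal/mol in the median, a reaction energy on its own shifts by 1.7 kcal/mol: at least twice as much; what is measured is the change of level, not the error of either level.

In this pair the difference changes by 0.1 kcal/mol, within the rule's 0.6 kcal/mol; at M06-2X/def2-TZVP as at ωB97M-V/def2-TZVP, the lower reaction energy belongs to the nitro member.

How often such an estimate holds was counted on some computed cases of the class; for further cases it may hold less often.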